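Question: for the rearrangement `[H]/N=[C:7](/C/C(CO)=N\[H])[O:9][C-:1]=[NH2+:6]>>[H]/N=[C:7](/C/C(CO)=N\[H])[C:1](=[O:9])[NH2:6]`, follow the bond changes along the reaction path and say where the transition state lies and how high the barrier is.

The bonds change within a ring of three atoms, C1, O9 and C7. In the reactant `[H]/N=[C:7](/C/C(CO)=N\[H])[O:9][C-:1]=[NH2+:6]`, O9 is the bridge: it is bonded to the imine carbon C7 on one side and to C1 on the other. C1 carries a formal negative charge and is drawn with a double bond to N6, which carries the formal positive charge. C1 and C7 are not bonded to each other. In the product `[H]/N=[C:7](/C/C(CO)=N\[H])[C:1](=[O:9])[NH2:6]`, the bridge is gone. C1-C7 forms, and C7-O9 breaks. C1-N6 drops to a single bond, and C1-O9 rises to a double bond, so C1 ends as the carbon of an amide group attached directly to C7. The rest of the chain, with its second imine group and its hydroxymethyl group, is drawn the same on both sides.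

Three things are open. Where do the atoms of the ring stand at the reactant end of the bond changes? Where on the path does the transition state come? How high is the barrier?

Two conventions are needed: charges are IAO charges and bond orders are Wiberg bond orders in the IAO basis, and what follows is electronic energy at B3LYP-D3(BJ)/def2-SVP in the gas phase wherever nothing else is named, with each barrier counted from the minimum at the reactant end of the path.

The place to look at the start is the gap between C1 and C7, set against the bond that still holds O9 to C7. In the computed path, 2% into the stretch of the path in which the bonds change, the electronic energy at B3LYP-D3(BJ)/def2-SVP in the gas phase stands at 9.7 kcal/mol above the minimum at the reactant end of the path; C1-C7 is 2.19 Å long (bond order 0.04), C7-O9 is 1.40 Å long (0.92).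

Next comes the question of how the changes are spread over the path: along the path the bonds change in one stage. For the new bond, C1-C7 reaches half of its change at 57% of the stretch of the path in which the bonds change, and for the bond to oxygen, C7-O9 reaches half of its change at 71% of that stretch.

As for the top of the path, the transition state comes at 63% of that stretch. At that geometry the three atoms are all in contact, and at the transition state, C7-O9 is less advanced than C1-C7. Taking the bond changes as the yardstick, judged by how far the bond changes have come, the transition state is central.

The height of that point is a barrier of 27.7 kcal/mol in electronic energy above the minimum at the reactant end of the path at B3LYP-D3(BJ)/def2-SVP in the gas phase. A second energy on the same geometries yields a barrier of 28.9 kcal/mol in electronic energy above the minimum at the reactant end of the path at ωB97M-V/def2-TZVP//B3LYP-D3(BJ)/def2-SVP in the gas phase.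

What remains is the product side of the top, where the same two distances in the ring are worth reading again. On that side, 74% into the stretch of the path in which the bonds change, the electronic energy at B3LYP-D3(BJ)/def2-SVP in the gas phase stands at 25.1 kcal/mol above the minimum at the reactant end of the path; C1-C7 is 1.63 Å long (bond order 0.73), C7-O9 is 1.64 Å long (0.49).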